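Drawn as `C[C:5]#[C:3][C:4]1([O:2][S:6]C)CCC1>>C[C:5](=[C:3]=[C:4]1CCC1)[S@:6](C)=[O:2]`, the step starts from C4, a carbon of a four-membered ring that also carries the alkyne carbon C3 and the oxygen O2. O2 is bonded to S6, which bears a methyl group, and another methyl group sits on the far alkyne carbon C5. As drawn, from left to right, this step is a [2,3]-sigmatropic rearrangement of a propargylic sulfenate to an allenyl sulfoxide.

Which bonds change? C5-S6 forms and C4-O2 breaks. C3-C4 rises to a double bond, O2-S6 rises to a double bond, and C5-C3 is drawn as a double bond in the product. At the transition state O2, S6, C5, C3 and C4 make a ring of five atoms.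

What should such a shift cost? The forecaster reasoned that the soft sulfur atom should reach C5 easily. It expected no charged intermediate and a barrier within easy reach. Going from alkyne to allene should cost some energy. The forecaster argued that the weak sulfur-oxygen single bond should give way to the strong bond of a sulfoxide. That large gain should place the product clearly below the reactant.

How high is the barrier, then? For the energies that follow, unless the sentence names something else, read every energy as electronic energy at ωB97M-V/def2-TZVP on geometries from B3LYP-D3(BJ)/def2-SVP in the gas phase and every barrier as measured from the reactant at its lowest located minimum. The calculation finds a 25.5 kcal/mol barrier in electronic energy above the reactant at its lowest located minimum at ωB97M-V/def2-TZVP//B3LYP-D3(BJ)/def2-SVP in the gas phase. The blind forecast of 19.0 kcal/mol for the barrier in electronic energy above the reactant at its lowest located minimum at ωB97M-V/def2-TZVP//B3LYP-D3(BJ)/def2-SVP in the gas phase was 6.5 kcal/mol too low.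

What becomes of this barrier in other kinds of energy? The first correction brings a 24.2 kcal/mol barrier in electronic energy with zero-point energy above the reactant at its lowest located minimum at ωB97M-V/def2-TZVP//B3LYP-D3(BJ)/def2-SVP in the gas phase. Then comes a 23.9 kcal/mol barrier in enthalpy above the reactant at its lowest located minimum at ωB97M-V/def2-TZVP//B3LYP-D3(BJ)/def2-SVP in the gas phase. The next kind in line gives a 25.4 kcal/mol barrier in free energy (harmonic, 1 atm) above the reactant at its lowest located minimum at ωB97M-V/def2-TZVP//B3LYP-D3(BJ)/def2-SVP in the gas phase. Reworking the low modes leaves a 24.7 kcal/mol barrier in free energy (low modes after Grimme, 1 atm) above the reactant at its lowest located minimum at ωB97M-V/def2-TZVP//B3LYP-D3(BJ)/def2-SVP in the gas phase. The standard state of a dissolved species' free energy is the reference concentration at which that species is counted. The change of standard state leaves a 25.4 kcal/mol barrier in free energy (harmonic, 1 M) above the reactant at its lowest located minimum at ωB97M-V/def2-TZVP//B3LYP-D3(BJ)/def2-SVP in the gas phase and a 24.7 kcal/mol barrier in free energy (low modes after Grimme, 1 M) above the reactant at its lowest located minimum at ωB97M-V/def2-TZVP//B3LYP-D3(BJ)/def2-SVP in the gas phase.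

What do other levels of theory make of the same geometries? One set of structures, the saddle point and the minima on both sides as optimised at B3LYP-D3(BJ)/def2-SVP, gives a barrier in electronic energy above the reactant at its lowest located minimum in the gas phase of 23.1 kcal/mol at B3LYP-D3(BJ)/def2-SVP, 23.5 kcal/mol at B3LYP/6-31G(d), 21.8 kcal/mol at B3LYP-D3(BJ)/6-31G(d), 19.0 kcal/mol at PBE0-D3(BJ)/def2-TZVP and 25.5 kcal/mol at ωB97M-V/def2-TZVP. Each can be set against the level of the geometries. In one comparison, in electronic energy in the gas phase, the change from B3LYP-D3(BJ)/def2-SVP to B3LYP/6-31G(d)//B3LYP-D3(BJ)/def2-SVP moves the barrier, counted from the reactant at its lowest located minimum, by 0.4 kcal/mol: the two values count as about the same. In the second, in electronic energy in the gas phase, the change from B3LYP-D3(BJ)/def2-SVP to B3LYP-D3(BJ)/6-31G(d)//B3LYP-D3(BJ)/def2-SVP lowers the barrier, counted from the reactant at its lowest located minimum, by 1.3 kcal/mol. In the third, in electronic energy in the gas phase, the change from B3LYP-D3(BJ)/def2-SVP to PBE0-D3(BJ)/def2-TZVP//B3LYP-D3(BJ)/def2-SVP lowers the barrier, counted from the reactant at its lowest located minimum, by 4.1 kcal/mol.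

Where does the step lead? The path ends on a reaction energy that comes to 3.4 kcal/mol in electronic energy between the minima at the two ends of the path at ωB97M-V/def2-TZVP//B3LYP-D3(BJ)/def2-SVP in the gas phase. The calculation also holds a reaction energy that comes to 11.2 kcal/mol in electronic energy between the minima at the two ends of the path at B3LYP-D3(BJ)/def2-SVP in the gas phase. The step closes with a reaction energy that comes to 2.9 kcal/mol in electronic energy between the reactant and the product, each at its lowest located minimum at ωB97M-V/def2-TZVP//B3LYP-D3(BJ)/def2-SVP in the gas phase. The blind forecast of -16.0 kcal/mol for the reaction energy in electronic energy between the reactant and the product, each at its lowest located minimum at ωB97M-V/def2-TZVP//B3LYP-D3(BJ)/def2-SVP in the gas phase was 18.9 kcal/mol too low. By experiment this kind of rearrangement runs downhill, even where a calculation makes it uphill: in solution, propargylic sulfenates as a rule turn wholly into the allenyl sulfoxides.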